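Question: which bonds change in the step below, how high is its barrier, and what margin belongs to a further step of its class? The step is `C[NH:2][CH:9](N)[N:4]=[C:5](N)N>>C[NH:2][C:5](N)(N)/[N:4]=[CH:9]/N`, and as drawn C9 bears a methylamino group and an amino group, C5 bears two amino groups, and N4 stands between these two carbons. What changes in this step is this: a carbon-nitrogen bond forms, a carbon-nitrogen bond breaks, a carbon-nitrogen single bond becomes a double bond and a carbon-nitrogen double bond becomes a single bond; the class of this step holds steps that start from one molecule, taken from a public data set and computed anew, that share one pattern of such changes with it. In the steps of one class the same bonds change and the same ones share an atom; the members have at most 10 non-hydrogen atoms.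

The reactant is an open chain. C9 is a saturated carbon that also bears one hydrogen, and a single bond joins it to N4. A double bond joins N4 to C5, and N4 bears no hydrogen. N2, the nitrogen of the methylamino group, bears the methyl group and one hydrogen. The bond N2-C5 forms and C9-N2 breaks in the same step. C5-N4 drops to a single bond, and C9-N4 rises to a double bond. At the saddle point N2, C9, N4 and C5 form a ring of four atoms. In the product C5 bears four nitrogen atoms, namely N2, N4 and those of the two amino groups, and C9 bears one hydrogen and the amino group beside its double bond to N4.

The two barriers told here count from the minimum at the reactant end of the path; in this class one molecule passes through the saddle point; all at B3LYP-D3(BJ)/def2-SVP in the gas phase, the geometries and harmonic frequencies too. At absolute zero the vibrations still hold energy, the zero-point energy; its change up to the saddle point corrects the electronic barrier. This step has an electronic barrier of 54.9 kcal/mol; with zero-point energy it stands at 52.4 kcal/mol: a correction of -2.5 kcal/mol. Four in five of 99 counted steps of the class show a correction from -2.5 kcal/mol to -0.8 kcal/mol, median -1.6 kcal/mol; this step's correction lies at the lower end of that range. For a further step of the class: its electronic barrier less 1.6 kcal/mol, margin 0.9 kcal/mol: enough in at least four of five counted steps. For this step the median correction gives 53.3 kcal/mol, the computed barrier 52.4 kcal/mol: a gap of 0.9 kcal/mol, inside the margin.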